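What happens, bond by bond, in the step `FC(F)[C:9]#[N+:6][S-:1].C/[CH:8]=[N:4]/c1ccc([N+](=O)[O-])cc1>>C[C@H:8]1[S:1][N:6]=[C:9](C(F)F)[N:4]1c1ccc([N+](=O)[O-])cc1`, and how high is its barrier?

C9-N4 and S1-C8 have to form, and no bond breaks outright. C9-N6, drawn triple on the left, is drawn double on the right, and N4-C8 drops to a single bond. As drawn, from left to right, this step is a 1,3-dipolar cycloaddition of a nitrile sulfide to an imine. Partner A is `FC(F)[C:9]#[N+:6][S-:1]`, which bears S1, N6 and C9, and partner B is `C/[CH:8]=[N:4]/c1ccc([N+](=O)[O-])cc1`, which bears N4 and C8. The product holds a five-membered ring. C9 carries the difluoromethyl group, C8 carries a methyl group and a hydrogen, and N4 carries the nitrophenyl ring. As drawn, S1 bears the formal negative charge of partner A and N6 the formal positive one.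

That leaves three questions. How far have the new bonds come at the transition state? Which partner gives electrons? What does it cost to bend each partner into shape?

The optimised saddle point has C9-N4 at 1.99 Å and S1-C8 at 2.90 Å at the transition state, and the path ends with a C9-N4 distance of 1.40 Å at the product end of the path and an S1-C8 distance of 1.86 Å. Here by bond order is meant the Wiberg bond order in the IAO basis, by charge the IAO charge, at B3LYP-D3(BJ)/def2-SVP. In the calculation, the bond order of C9-N4 at the transition state, 0.35, is larger than that of S1-C8, 0.20. Measured that way, C9-N4 has covered 31% of the way to its product bond order at the transition state, and S1-C8 has covered 20% of the way to its product bond order. The two multiple bonds stand at a bond order of 2.18 for C9-N6 and a bond order of 1.64 for N4-C8. Over both forming bonds, the two forming bonds have made 25% of their change in bond order on average, and the transition state is early. The saddle point also has a single imaginary frequency of 337i cm-1, and in that motion C9-N4 makes up 88% of the stretching of the two forming bonds in the imaginary mode.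

On the flow of electrons, partner B has given up 0.10 e of charge at the transition state, and partner A has taken up 0.10 e of charge at the transition state. Among the frontier orbitals, the gap from the HOMO of partner B to the LUMO of partner A at B3LYP-D3(BJ)/def2-SVP, 5.5 eV, is larger than the gap from the HOMO of partner A to the LUMO of partner B at B3LYP-D3(BJ)/def2-SVP, 4.2 eV.

Energies come next, and the level is ωB97M-V/def2-TZVP//B3LYP-D3(BJ)/def2-SVP in the gas phase, the energies are given in free energy (harmonic, 1 atm) and a barrier is counted from the separated molecules, unless something else is named. For the bending, the electronic distortion energy of partner A at B3LYP-D3(BJ)/def2-SVP in the gas phase, 15.6 kcal/mol, is larger than that of partner B, 2.1 kcal/mol. Next comes an electronic interaction energy of -21.1 kcal/mol between the two distorted partners at the transition state at B3LYP-D3(BJ)/def2-SVP in the gas phase.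

How high is the step, and where does it end? The calculation gives a barrier of 14.8 kcal/mol at ωB97M-V/def2-TZVP//B3LYP-D3(BJ)/def2-SVP in the gas phase, in free energy (harmonic, 1 atm), above the separated molecules. The step closes with a reaction energy of -32.5 kcal/mol at ωB97M-V/def2-TZVP//B3LYP-D3(BJ)/def2-SVP in the gas phase, in free energy (harmonic, 1 atm), between the separate, relaxed molecules of the two sides.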